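Let us begin with what sits on the reacting atoms in `C/[N:9]=[CH:4]\C` and in `C[N:1](C)[C:3]#N`. In the partner with the double bond, N9 carries one methyl group and C4 carries a methyl group and one hydrogen. In the partner with the cyano group, N1 carries two methyl groups and is bonded to C3, and C3 is the carbon of the cyano group, with its triple bond to the terminal nitrogen. On the right of the arrow we draw `C[N:9]([C:3]#N)[C@H:4](C)[N:1](C)C`.

Let us compare the two sides atom by atom. N1 keeps its two methyl groups and is now bonded to C4. C3 keeps its triple bond to nitrogen and is now bonded to N9. C4 keeps its hydrogen and its methyl group and now bears two nitrogens. On the board, then, N1-C4 forms, C3-N9 forms, N1-C3 breaks, and C4-N9 drops to a single bond. Two bonds form and one breaks, and the cyano group moves from one nitrogen to the other. At the transition state the reacting atoms form a ring of four atoms: N1, C3, N9 and C4.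

What should happen, judging by these structures alone? One would expect the lone pair of N9 to reach for C3 at the outset. The forecaster reasoned that N1 would then begin to separate from C3. It argued that N1 could swing onto C4 only once N1 had largely released C3. That would put the change at N1-C3 before the change at N1-C4, and the path should run through one transition state in two stages. The cyano transfer onto N9 would come in the earlier stage, and the closure of N1 onto C4 would come in the later one. The forecaster judged that the transition state would be central, since the earlier stage should be largely complete there while the later one should have barely begun. The forecaster expected a conjugated nitrogen-carbon bond to be paid for in full, and it thought that the new bonds would give the energy back only late. The forecaster inferred a figure for the barrier from that cost.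

Now we walk along the path from the reactant end. Energies are given in electronic energy at B3LYP-D3(BJ)/def2-SVP in the gas phase, unless something else is named, and a barrier is counted from the complex of the two partners. By bond order is meant the Wiberg bond order in the IAO basis, by charge the IAO charge. Our eyes go to the three reacting bonds and to the energy, and at 2% of the stretch of the path in which the bonds change the electronic energy at B3LYP-D3(BJ)/def2-SVP in the gas phase is 23.3 kcal/mol above the complex of the two partners, with N1-C4 at 2.53 Å (bond order 0.02), C3-N9 at 2.27 Å (0.08), N1-C3 at 1.35 Å (1.12).

Where does the transition state lie on this stretch? The transition state lies at 47% of the stretch of the path in which the bonds change. As for that place on the path, the blind forecast that the transition state would be central holds: judged by how far the bond changes have come, the transition state is central. How high is the saddle point? The calculation gives a barrier in electronic energy above the complex of the two partners at B3LYP-D3(BJ)/def2-SVP in the gas phase that comes to 50.8 kcal/mol. Beside it stands a barrier in electronic energy above the complex of the two partners at ωB97M-V/def2-TZVP//B3LYP-D3(BJ)/def2-SVP in the gas phase that comes to 54.4 kcal/mol. On the height, the blind forecast of 35.0 kcal/mol for the barrier in electronic energy above the complex of the two partners at B3LYP-D3(BJ)/def2-SVP in the gas phase lies 15.8 kcal/mol under the calculated value.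

Just past the saddle point, the same three bonds are what we look at once more. At 50% of the stretch of the path in which the bonds change the electronic energy at B3LYP-D3(BJ)/def2-SVP in the gas phase is 50.7 kcal/mol above the complex of the two partners, with N1-C4 at 2.01 Å (bond order 0.49), C3-N9 at 1.54 Å (0.77), N1-C3 at 1.53 Å (0.79). The point at 50% of that stretch is not the path's end: its energy stands 61.7 kcal/mol above the minimum at the product end of the path. The calculation finds a reaction energy in electronic energy between the minima at the two ends of the path at B3LYP-D3(BJ)/def2-SVP in the gas phase that comes to -11.0 kcal/mol.

Do the bonds change in one go, or one at a time? Along the path N1-C3 lags behind C3-N9. In numbers, C3-N9 reaches half of its change at 38% of the stretch of the path in which the bonds change, and N1-C3 reaches half of its change at 63% of that stretch. Concerning the two bonds at N1, the blind forecast that N1-C3 would change before N1-C4 along the path is one that the numbers lean against: they put N1-C4 ahead, though not by enough on every measure for a firm call. The forecast that the path would run in two stages does not hold: along the path the bonds change in one stage.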